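`C[S@+:6]([CH-:9]C1CC1)[C:3](C)(C)[CH3:5]`

One bond has to be made, H5-C9, and two have to be broken, H5-C5 and C3-S6, in the reaction `C[S@+:6]([CH-:9]C1CC1)[C:3](C)(C)[CH3:5]>>C[S:6][CH2:9]C1CC1.C[C:3](C)=[CH2:5]`. As drawn, from left to right, this step is an alpha',beta elimination of a free sulfonium ylide over five centres, the ylide carbon taking the beta hydrogen, giving an alkene and a sulfide. The reactant `C[S@+:6]([CH-:9]C1CC1)[C:3](C)(C)[CH3:5]` is a neutral molecule with its two formal charges on bonded atoms: S6 carries the positive charge and C9 the negative one. S6 bears three carbon substituents, namely a methyl group, the ylide carbon C9 and the tertiary carbon C3, and it is drawn as a defined stereocentre. C9 carries one hydrogen and a cyclopropyl ring of three carbons. C3 carries two methyl groups besides the methyl carbon C5, and H5 is one of the three hydrogens on C5. Two separate molecules result. In the sulfide `C[S:6][CH2:9]C1CC1`, S6 is neutral and the new H5-C9 bond makes C9 a methylene carbon; in the alkene `[CH2:5]=[C:3](C)C`, C5-C3 rises to a double bond. Both barriers are electronic energies in the gas phase, counted from the reactant at its lowest located minimum, on geometries from B3LYP-D3(BJ)/def2-SVP. From B3LYP-D3(BJ)/def2-SVP to B3LYP-D3(BJ)/def2-TZVP this step's barrier goes from 10.0 kcal/mol to 14.0 kcal/mol: by +4.0 kcal/mol. Among the 62 steps of its class computed alike the median move is +3.5 kcal/mol; between +3.1 kcal/mol and +4.0 kcal/mol lie eight of ten: this step lies at the upper edge of that span. Take what B3LYP-D3(BJ)/def2-SVP gives for the barrier of a next step computed alike, add the class's median, and the result estimates the B3LYP-D3(BJ)/def2-TZVP barrier within an allowance of 0.5 kcal/mol: among the steps counted the allowance covered eight of ten or more. With nothing added this step's barriers at B3LYP-D3(BJ)/def2-SVP and at B3LYP-D3(BJ)/def2-TZVP lie 4.0 kcal/mol apart; the sum with the median is 13.5 kcal/mol, 0.5 kcal/mol the distance left: within the allowance. The 62 steps counted include this step.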